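Rings first, in answer to your question of how this molecule turns. Here it is: `Clc1c[c:3]([c:8]([cH:4]c1)-[n:9]1[c:7]2c(c(C3CC3)[n:1]1)C(=O)CC([CH2:6]2)(C)C)[Cl:2]`. A five-membered ring holding the bonded nitrogens N1 and N9 is fused through C7 and its carbon neighbour to a six-membered ring, which carries a ketone and a carbon with two methyl groups. A cyclopropyl ring sits on the carbon bonded to N1. From N9 a single bond, N9-C8, runs out to a benzene ring with two chlorine atoms. OrbMol v2 (a neural network potential) gave geometries and energies. That single bond is the axis, with the benzene ring swinging against the fused pair of rings. No bond forms or breaks: this is a rotation around the bond between two aromatic rings, through the flat form. Of the four atoms beside the axis, C7 belongs to a fused ring, N1 is bare, C3 bears a chlorine and C4 bears a hydrogen. Two named hydrogens belong to the story as well: H6 on the ring carbon bonded to C7, and H4 on the benzene ring. Which atoms have to slip past which when the benzene ring swings through the plane of the five-membered ring? Going through the plane brings C7 past C4 and N1 past C3. How far does the turn carry the rings at the three points? At the saddle point the twist about N9-C8 comes to 7°; it is about 70° at the start and about 65° at the end. The dihedral angle C7-N9-C8-C3 is 171° at the saddle point. How tight does each meeting become? Where C7 passes C4, H6···H4 closes to 1.82 Å at the saddle. Where N1 passes C3, the nearest approach is N1···Cl2 at 2.82 Å. Does the axis stretch, and does the ring tilt aside? N9-C8 stays at 1.42 Å throughout. The angle N9-C8-C3 moves from 121° through 124° at the saddle point to 122°. The potential imitates ωB97M-V/def2-TZVPD. What does the whole passage cost? The measure is gas-phase electronic energy, from the starting form. The climb from the start to the saddle point takes a 12.1 kcal/mol barrier. The path started from one starting conformer. The end minus the start is 0.1 kcal/mol, too little to call one the lower. The passage with C7 facing C3 was not computed.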